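I start with the drawings. `O=c1o[cH:2][cH:9][cH:4][cH:7]1.Cc1ccc([CH:5]=[CH2:6])cc1>>Cc1ccc([C@H:5]2[C@@H:7]3C(=O)O[C@@H:2]([CH:9]=[CH:4]3)[CH2:6]2)cc1` is one reaction and `O=c1o[cH:2][cH:9][cH:4][cH:7]1.COB(OC)[CH:5]=[CH2:6]>>COB(OC)[C@H:5]1[C@@H:7]2C(=O)O[C@@H:2]([CH:9]=[CH:4]2)[CH2:6]1` is the other. Both use the same ring, `O=c1o[cH:2][cH:9][cH:4][cH:7]1`. C2 sits next to the ring oxygen. C7 sits next to the lactone carbonyl carbon. C9 and C4 lie between them. Each partner is a monosubstituted alkene with a methylene end, C6, and a substituted end, C5. I commit to the bonds: C7-C5 forms, C2-C6 forms, C4-C9 rises to a double bond, and C5-C6, C2-C9 and C4-C7 drop to single bonds.

Now the change. On C5 one partner carries 4-methylphenyl and the other carries dimethoxyboryl. That group stands directly on an atom that gains a bond. Nothing else differs.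

The forecaster reasoned that the bond to C6 would run ahead. The forecaster expected C5 to carry developing charge and radical character at the transition state. The forecaster judged that the barrier would be set by how well the group on C5 could stabilize that center. The 4-methylphenyl ring should delocalize that character through its conjugation with C5. The methoxy oxygens should feed their lone pairs into the empty orbital on boron and blunt it. The dimethoxyboryl group could not spread radical character the way an aryl ring could. The forecaster concluded that the 4-methylphenyl member would have the lower barrier, and it guessed a size for the gap.

Now the energies: what follows is electronic energy at ωB97M-V/def2-TZVP on geometries from B3LYP-D3(BJ)/def2-SVP in the gas phase wherever nothing else is named, with each barrier counted from the separated molecules. The blind forecast that the 4-methylphenyl member would have the lower barrier does not hold: the barrier in electronic energy above the separated molecules at ωB97M-V/def2-TZVP//B3LYP-D3(BJ)/def2-SVP in the gas phase for the 4-methylphenyl member, 18.0 kcal/mol, is higher than that for the dimethoxyboryl member, 14.4 kcal/mol. On the size of the gap, the blind forecast of 2.0 kcal/mol for the gap by which the 4-methylphenyl member would lie below the other, both barriers taken in electronic energy above the separated molecules at ωB97M-V/def2-TZVP//B3LYP-D3(BJ)/def2-SVP in the gas phase, came out 5.6 kcal/mol too large. I take this as my working result: the barrier in electronic energy above the separated molecules at ωB97M-V/def2-TZVP//B3LYP-D3(BJ)/def2-SVP in the gas phase of the dimethoxyboryl member lies 3.6 kcal/mol below that of the 4-methylphenyl member.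

Next I look at each transition state. By bond order is meant the Wiberg bond order in the IAO basis, by charge the IAO charge, at B3LYP-D3(BJ)/def2-SVP. The group sits on C5, and C7-C5 is the new bond at that carbon. Its partner is C2-C6. At the transition state of the 4-methylphenyl member, C7-C5 is less advanced than C2-C6. At the transition state of the dimethoxyboryl member, C2-C6 is further along than C7-C5.

How far have the two bonds come on average, and what sits on C2? The two members are about the same in the mean share of their change in bond order that the two forming bonds have made and the charge on C2, all at the transition state. How evenly do the two bonds form? The synchronicity at the transition state of the dimethoxyboryl member, 0.77, is larger than that at the transition state of the 4-methylphenyl member, 0.68.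

Now the charges on the other reacting atoms. I go to the carbon that bears the group. The charge on C5 at the transition state of the 4-methylphenyl member, -0.11 e, is more positive than that at the transition state of the dimethoxyboryl member, -0.26 e. I move to its alkene neighbour. The charge on C6 at the transition state of the 4-methylphenyl member, -0.28 e, is more negative than that at the transition state of the dimethoxyboryl member, -0.25 e. I finish on the ring. The charge on C7 at the transition state of the 4-methylphenyl member, -0.21 e, is more negative than that at the transition state of the dimethoxyboryl member, -0.18 e.

Where does the step end? The reaction energy in electronic energy between the separate, relaxed molecules of the two sides at ωB97M-V/def2-TZVP//B3LYP-D3(BJ)/def2-SVP in the gas phase for the 4-methylphenyl member, -29.1 kcal/mol, and that for the dimethoxyboryl member, -29.7 kcal/mol, are about the same.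

One more comparison of the two barriers remains. The barrier in electronic energy above the separated molecules at B3LYP-D3(BJ)/def2-SVP in the gas phase for the dimethoxyboryl member, 10.0 kcal/mol, is lower than that for the 4-methylphenyl member, 13.3 kcal/mol.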